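`C[C:1]1(C)[CH:5]=[CH:7][C:4](c2cccc(Cl)c2)=[CH:6][S:8]1>>C[C:1](C)=[CH:5]/[CH:7]=[C:4](/c1cccc(Cl)c1)[CH:6]=[S:8]`

`CC[C:4]1=[CH:6][S:8][C:1](C)(C)[CH:5]=[CH:7]1>>CC/[C:4]([CH:6]=[S:8])=[CH:7]/[CH:5]=[C:1](C)C`

Taken from left to right as drawn, each of the two reactions is a six-electron ring opening of a 2H-thiopyran, in which the bond from sulfur to the saturated ring carbon breaks, to an open-chain thiocarbonyl compound with a cis middle double bond.

The 3-chlorophenyl member and the ethyl member have the same ring atoms, the same chain atoms and the same labels. On the left-hand side of each stands a six-membered ring of five carbons and one sulfur, running S8, C1, C5, C7, C4, C6 and closing back on S8. C1 is the saturated ring carbon and carries two methyl groups. On the right-hand side of each stands an open chain running from C1 through C5, C7, C4 and C6 to S8, with the sulfur at its end.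

S8-C1 breaks, so the ring is gone. S8-C6 rises to a double bond, which gives the chain its thiocarbonyl end. C1-C5 rises to a double bond, and C7-C4 rises to a double bond. C5-C7 drops to a single bond, and C4-C6 drops to a single bond.

The group that changes sits on C4: a 3-chlorophenyl group in the 3-chlorophenyl member, an ethyl group in the ethyl member. It stands on C4 on both sides, directly on an atom whose bonds change. On each side C4 is bonded to C6 and C7, and the group is its third substituent. From C4, S8 is two bonds off through C6, and C1 is three bonds off through C7 and C5.

Which member has the lower, that is the more negative, reaction energy is said only for differences above 1.0 kcal/mol; right-hand side less left-hand side, taken between the reactant and the product, each at its lowest located minimum: that is either member's reaction energy; the four numbers rest on the structures optimised at B3LYP-D3(BJ)/def2-SVP; gas phase and electronic energy are common to the four reaction energies.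

The 3-chlorophenyl member's reaction energy at B3LYP-D3(BJ)/def2-SVP amounts to 13.4 kcal/mol, the ethyl member's to 10.5 kcal/mol; the difference comes to 2.9 kcal/mol, and the lower value belongs to the ethyl member.

At B3LYP-D3(BJ)/def2-TZVP, 12.8 kcal/mol is computed as the reaction energy of the 3-chlorophenyl member, 10.3 kcal/mol as that of the ethyl member; the ethyl member's reaction energy is the lower of the two, by 2.5 kcal/mol.

On paper, the ethyl member's reaction forwards and the 3-chlorophenyl member's backwards add up to an exchange, whose energy is the ethyl member's reaction energy less the 3-chlorophenyl member's.

The 3-chlorophenyl member's reaction energy shifts by -0.6 kcal/mol between B3LYP-D3(BJ)/def2-SVP and B3LYP-D3(BJ)/def2-TZVP; the ethyl member's shifts by -0.2 kcal/mol; the difference was -2.9 kcal/mol and becomes -2.5 kcal/mol: a change of 0.4 kcal/mol.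

Within the class (263 counted pairs from 242 reactions), this change of level shifts a reaction energy by 0.6 kcal/mol and the difference within a pair by 0.4 kcal/mol, median sizes; in eight pairs out of ten the difference changes by at most 0.7 kcal/mol; of 222 pairs with a lower member at B3LYP-D3(BJ)/def2-SVP, that member is still the lower at B3LYP-D3(BJ)/def2-TZVP in 216, the other one in none, and the call is too close in 6; this pair was itself counted for the class.

For one more pair from the class, no correction is applied: the difference at B3LYP-D3(BJ)/def2-SVP is taken over at B3LYP-D3(BJ)/def2-TZVP, and eight times out of ten that misses by 0.7 kcal/mol or less; the ranking is kept in 216 of 222 ranked pairs; single reaction energies are shifted more, but less than twice as much: 0.6 kcal/mol against 0.4 kcal/mol in the median; the counts compare one setting with the other and give no verdict on either level.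

This pair: a change of 0.4 kcal/mol in the difference, within the 0.7 kcal/mol that covers eight pairs in ten; the ethyl member stays the lower member, at B3LYP-D3(BJ)/def2-SVP and at B3LYP-D3(BJ)/def2-TZVP.

How often such an estimate holds was counted on some computed cases of the class; for further cases it may hold less often.

On the same geometries the more reliable ωB97M-V/def2-TZVP gives reaction energies of +19.5 kcal/mol for the 3-chlorophenyl member and +17.5 kcal/mol for the ethyl member.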